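Read the groups around the reacting atoms straight off the drawing: `C[O:1][C@@:5](C)(O)/[N:3]=[CH:2]\O>>C[O:1][C@@H:2](O)/[N:3]=[C:5](\C)O`. What is called its class here: steps of two public data sets, computed anew, whose bonds form, break and change in order between the same elements and in the same pattern as this one's.

The reactant is an open chain with no ring and no formal charge. C5 is a saturated carbon carrying four different groups: the methoxy oxygen O1, a methyl group, a hydroxyl group and N3. The drawing gives C5 a defined configuration. N3 has two neighbours, C5 by a single bond and C2 by a double bond. C2 bears a hydrogen and a hydroxyl group. O1 stands on C5, and C2 is bonded to N3 and has no direct bond to C5. One nitrogen therefore links the two carbons that take part.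

The methyl carbon on O1 stays on O1, and the methoxy group as a whole passes from C5 to C2 across N3. Both hydroxyl groups stay on their carbons, the methyl group stays on C5, and no bond to hydrogen is among those that change. Four bonds change. C5-O1 breaks. C2-O1 forms. C2-N3 drops to a single bond. C5-N3 rises to a double bond. At the saddle point the reacting atoms O1, C5, N3 and C2 form a ring of four atoms.

The product is an isomer of the reactant. New in it is a saturated C2 with a defined configuration, bearing the methoxy oxygen O1, a hydroxyl group, a hydrogen and N3, while C5 bears a methyl group and a hydroxyl group and holds the double bond to N3.

Electronic energies in the gas phase, barriers from the minimum at the reactant end of the path; both levels on geometries from B3LYP-D3(BJ)/def2-SVP. The barrier of this step: 47.3 kcal/mol at B3LYP/def2-SVP; 46.6 kcal/mol at B3LYP-D3(BJ)/def2-SVP; the move, -0.7 kcal/mol. The 72 steps of its class computed alike show -0.7 kcal/mol in the median for that change, eight of ten between -1.3 kcal/mol and -0.2 kcal/mol: this step lies inside that span. The barrier at B3LYP/def2-SVP with the class's median added came within 0.6 kcal/mol of the barrier at B3LYP-D3(BJ)/def2-SVP in eight of ten or more of these steps: allow for as much on a next step of the class. On this step itself 47.3 kcal/mol with the median added gives 46.6 kcal/mol, 0.0 kcal/mol from the 46.6 kcal/mol at B3LYP-D3(BJ)/def2-SVP: within that allowance; without the median added the miss is 0.7 kcal/mol; this step is one of the 72 steps counted.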